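Exam question: for the step `O=c1o[cH:7][cH:5][cH:3][cH:1]1.COC[CH:6]=[CH2:9]>>COC[C@H:6]1[C@H:7]2OC(=O)[C@H:1]([CH:3]=[CH:5]2)[CH2:9]1`, which bonds change, how high is the barrier, and where on the path does the transition state lie?

Answer: start with the groups at the reacting atoms. C1 is bonded to the carbonyl carbon of the lactone, and C7 is bonded to the ring oxygen. These two atoms, with C3, C5, the ring oxygen and the carbonyl carbon, make up a six-membered ring. On the alkene, C6 carries the methoxymethyl group, and C9 is a methylene end. Two bonds form, C1-C9 and C7-C6. In the drawn product, C3-C5 rises to a double bond, while C1-C3, C5-C7 and C9-C6 each drop to a single bond.

As drawn, from left to right, this step is a Diels-Alder reaction of a 2-pyrone with an alkene.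

The forecaster judged the alkene to be essentially unactivated. Neither partner would then be strongly polarized toward the other, and the ring would give up stabilization. Both points were expected to push the barrier up. The forecaster reasoned that unsubstituted C9 would pair readily with C1, mistaking C1 for the electrophilic end of the diene, which in this pyrone is C7. The methoxymethyl group on C6 should hold back the bond to C7. C1-C9 was therefore expected to form ahead of C7-C6. The forecaster expected a central transition state with both bonds partly formed. The path should run in one stage through a single transition state.

Now to the calculation: the level is B3LYP-D3(BJ)/def2-SVP in the gas phase and the energies are given in electronic energy, unless something else is named; a barrier is counted from the complex of the two partners. By bond order is meant the Wiberg bond order in the IAO basis.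

The bonds to watch are C1-C9 and C7-C6, and at 3% of the stretch of the path in which the bonds change the electronic energy at B3LYP-D3(BJ)/def2-SVP in the gas phase is 9.7 kcal/mol above the complex of the two partners, with C1-C9 at 2.67 Å (bond order 0.06), C7-C6 at 2.65 Å (0.06).

Where does the transition state lie? The transition state lies at 48% of the stretch of the path in which the bonds change. How high is it? The calculation gives a 25.1 kcal/mol barrier in electronic energy above the complex of the two partners at ωB97M-V/def2-TZVP//B3LYP-D3(BJ)/def2-SVP in the gas phase. Beside it comes a 22.3 kcal/mol barrier in electronic energy above the complex of the two partners at B3LYP-D3(BJ)/def2-SVP in the gas phase. The blind forecast of 26.0 kcal/mol for the barrier in electronic energy above the complex of the two partners at B3LYP-D3(BJ)/def2-SVP in the gas phase lies 3.7 kcal/mol over the calculated value. As for the position of the transition state, the blind forecast that the transition state would be central does not hold: the two forming bonds have made 39% of their change in bond order at the transition state, on average: by that measure (under 40% early, over 60% late) it is early; where it lies on the way, in per cent of the stretch, is another measure.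

How do C1-C9 and C7-C6 run along the path? C1-C9 reaches half of its change at 55% of the stretch of the path in which the bonds change, and C7-C6 reaches half of its change at 54% of that stretch. C7-C6 and C1-C9 are about equally far along at the transition state. On the sequence of the two bonds, the blind forecast that C1-C9 would change before C7-C6 along the path stays open: the calculation does not settle it. The forecast that the path would run in one stage holds: along the path the bonds change in one stage.

Now to C1-C9 and C7-C6 once more: at 73% of the stretch of the path in which the bonds change the electronic energy at B3LYP-D3(BJ)/def2-SVP in the gas phase is 11.3 kcal/mol above the complex of the two partners, with C1-C9 at 1.99 Å (bond order 0.71), C7-C6 at 1.89 Å (0.74). At 73% of that stretch the path is not yet at its end: the energy there lies 32.1 kcal/mol above the minimum at the product end of the path. The computed path has a reaction energy in electronic energy between the minima at the two ends of the path at B3LYP-D3(BJ)/def2-SVP in the gas phase that comes to -20.8 kcal/mol.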